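`C[C@H:6]([OH:8])[C:7](O)(O)[O:1]O`

What happens to the oxygen groups on the two neighbouring carbons of this molecule, and how high is the barrier of the step?

The ring of four atoms in which the bonds change, C6, C7, O1 and O8 at the saddle point, belongs to this step: `C[C@H:6]([OH:8])[C:7](O)(O)[O:1]O>>C[C@@H:6]([O:1]O)[C:7](O)(O)[OH:8]`. In this step, as in every member of its class, two carbon-oxygen bonds form and two carbon-oxygen bonds break; the members are steps that start from one molecule, all from two public data sets and recomputed here. Membership goes by the changing bonds and by which of them share an atom, not by what else the molecule bears; the largest member has 9 non-hydrogen atoms.

Start with the reactant, which has a chain of three carbons. A methyl group stands at one end of the chain, on C6. That carbon also carries one hydrogen and the hydroxyl oxygen O8. Its neighbour C7 is the other end of the chain, and it bears two hydroxyl groups and a hydroperoxy group, attached through O1. The outer oxygen of that group carries the hydrogen.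

Now take the four bonds in turn. C6-O8 breaks, and this parts the hydroxyl oxygen from C6. C7-O1 breaks, and this parts the hydroperoxy group from C7. In the same step C7-O8 forms and C6-O1 forms, and the two oxygens have traded carbons. The product has the hydroperoxy group on C6, beside the methyl group and the hydrogen, and C7 now bears three hydroxyl groups, O8 among them. C6 is a stereocentre in both drawings, and its drawn configuration is inverted in the product.

One level throughout, B3LYP-D3(BJ)/def2-SVP, gas phase, geometries and harmonic frequencies included; in this class one molecule passes through the saddle point; each barrier is taken from the minimum at the reactant end of the path. Vibrations keep half a quantum each even at absolute zero: the zero-point energy; its change on the way to the saddle point goes into the barrier. With zero-point energy the barrier of this step reads 63.7 kcal/mol, in electronic energy 66.5 kcal/mol: they differ by the correction, -2.8 kcal/mol. In the 127 steps counted for this class the median correction is -3.4 kcal/mol, four in five from -4.2 kcal/mol to -2.8 kcal/mol; this step's correction lies at the upper end of that range. To estimate a further step of this class, take 3.4 kcal/mol off its electronic barrier and expect to be within 0.8 kcal/mol, as for at least four in five counted steps. Here: 66.5 kcal/mol less 3.4 kcal/mol leaves 63.1 kcal/mol, against 63.7 kcal/mol computed: 0.6 kcal/mol apart, inside the margin.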